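Look at the two molecules before anything else. The azide `N#CC[N:3]=[N+:8]=[N-:5]` carries a cyanomethyl group on N3, and N5 is its free end. The alkyne `c1cncc([C:1]#[CH:4])c1` carries a pyridyl ring on C1, while C4 bears only a hydrogen. What has to happen? N3-C1 forms and N5-C4 forms, and a five-membered ring results in `N#CC[n:3]1[n:8][n:5][cH:4][c:1]1-c1cccnc1`. There the pyridyl ring and the cyanomethyl arm stand on neighbouring ring atoms.

How high would you put the climb from the drawings alone? The forecaster reasoned that the cyanomethyl group pulls the azide orbitals down and that the pyridyl ring does the same for the alkyne orbitals. It reasoned that neither frontier gap would close strongly, so the pair should behave like an ordinary uncatalysed azide and alkyne. The forecaster thought that the two neighbouring groups would get in each other's way, so the cost should lie toward the upper end of the usual range. For the reaction energy the forecaster expected a strong release from trading the triple bond and the weak azide linkage for two new single bonds in a ring. It expected twisting of the pyridyl ring to trim that release slightly.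

Now you need a convention: barriers are counted from the separated molecules; unless something else is named they are given in electronic energy, in the gas phase, at ωB97M-V/def2-TZVP//B3LYP-D3(BJ)/def2-SVP. For this saddle point the calculation finds a barrier in electronic energy above the separated molecules at ωB97M-V/def2-TZVP//B3LYP-D3(BJ)/def2-SVP in the gas phase that comes to 17.8 kcal/mol. On the height of the climb, the blind forecast of 27.5 kcal/mol for the barrier in electronic energy above the separated molecules at ωB97M-V/def2-TZVP//B3LYP-D3(BJ)/def2-SVP in the gas phase came out 9.7 kcal/mol too high. The products lie at a reaction energy in electronic energy between the separate, relaxed molecules of the two sides at ωB97M-V/def2-TZVP//B3LYP-D3(BJ)/def2-SVP in the gas phase that comes to -72.9 kcal/mol. The blind forecast of -62.0 kcal/mol for the reaction energy in electronic energy between the separate, relaxed molecules of the two sides at ωB97M-V/def2-TZVP//B3LYP-D3(BJ)/def2-SVP in the gas phase came out 10.9 kcal/mol too high.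

What do you get from other levels on the same geometries? Side by side, keeping the structures of the saddle point and of the minima on both sides as B3LYP-D3(BJ)/def2-SVP gave them, the barrier in electronic energy above the separated molecules in the gas phase is 11.8 kcal/mol at B3LYP-D3(BJ)/def2-SVP, 17.1 kcal/mol at ωB97X-D/6-311+G(d,p), 15.7 kcal/mol at ωB97X-D/def2-SVP and 17.8 kcal/mol at ωB97M-V/def2-TZVP. Against the geometry's own level, going from B3LYP-D3(BJ)/def2-SVP to ωB97X-D/def2-SVP//B3LYP-D3(BJ)/def2-SVP, in electronic energy in the gas phase, raises the barrier, counted from the separated molecules, by 4.0 kcal/mol. With the other basis, going from B3LYP-D3(BJ)/def2-SVP to ωB97X-D/6-311+G(d,p)//B3LYP-D3(BJ)/def2-SVP, in electronic energy in the gas phase, raises the barrier, counted from the separated molecules, by 5.4 kcal/mol.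

And a surrounding medium? For acetonitrile, going from the gas phase to a conductor-like polarizable continuum model of acetonitrile at B3LYP-D3(BJ)/def2-SVP, in electronic energy, raises the barrier, counted from the separated molecules, by 2.7 kcal/mol, and going from the gas phase to the SMD (solvation model based on density) continuum model of acetonitrile at B3LYP-D3(BJ)/def2-SVP, in electronic energy, raises the barrier, counted from the separated molecules, by 1.7 kcal/mol. For toluene, going from the gas phase to a conductor-like polarizable continuum model of toluene at B3LYP-D3(BJ)/def2-SVP, in electronic energy, raises the barrier, counted from the separated molecules, by 1.5 kcal/mol, and going from the gas phase to the SMD (solvation model based on density) continuum model of toluene at B3LYP-D3(BJ)/def2-SVP, in electronic energy, moves the barrier, counted from the separated molecules, by 0.5 kcal/mol, which counts as about the same.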